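`COC(=O)[N-:3][N+:2](C)=[CH2:5].CC[C:7]#[C:4]C`

A methoxycarbonyl group sits on N3 of `COC(=O)[N-:3][N+:2](C)=[CH2:5]`, a methyl group sits on N2, and C5 is a methylene end. In `CC[C:7]#[C:4]C`, an ethyl group sits on C7 and a methyl group on C4. The product side holds `CC[C:7]1=[C:4](C)[CH2:5][N:2](C)[N:3]1C(=O)OC`.

The step drawn here, read from left to right, is a 1,3-dipolar cycloaddition of an azomethine imine to an alkyne.

Where do the formal charges and multiple bonds lie on the reactant side? In the first molecule, N3 carries the negative charge and N2 the positive charge, and C5-N2 is a double bond. In the second molecule, C4-C7 is a triple bond, the only multiple bond between the two substituted carbons.

Which end of one molecule meets which end of the other? Two bonds form. C5-C4 is new and joins the methylene end to the carbon with the methyl group. N3-C7 is new and joins the nitrogen with the methoxycarbonyl group to the carbon with the ethyl group.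

What is gone on the product side? The drawing marks no bond as broken outright. C5-N2 drops to a single bond, and C4-C7, triple on the reactant side, is a double bond in the product.

What becomes of the two charges? The product is drawn as one neutral molecule with a five-membered ring, and neither formal charge remains.

Everything here is at B3LYP-D3(BJ)/def2-SVP in the gas phase, the geometries and harmonic frequencies too; each reaction energy is the difference between the separate, relaxed molecules of the two sides: what the product side has, less what the reactant side has; the class is one in which two molecules become one; each species counts as an ideal gas at 1 atm, 298.15 K.

This step's reaction energy: -66.7 kcal/mol in electronic energy, -47.3 kcal/mol in free energy; the correction is +19.4 kcal/mol.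

The entropy term alone comes to +16.3 kcal/mol: the product is one molecule where two moved and turned freely, and that motion is now vibration; the rest of the correction, +3.1 kcal/mol, is zero-point energy and thermal enthalpy.

For the 22,021 computed steps of whatever class in which two molecules become one, the largest with 28 non-hydrogen atoms, +18.1 kcal/mol is the median correction, and from +16.1 kcal/mol to +19.7 kcal/mol lie four in five; where no class is known, add 18.1 kcal/mol to the electronic reaction energy and keep a margin of 2.0 kcal/mol. The margin is too narrow for some kinds of joining, though, whose correction is only about 15 kcal/mol.

In this class by itself 137 steps are counted: a median correction of +18.1 kcal/mol, with four in five from +16.6 kcal/mol to +19.4 kcal/mol; this step lies at the upper end of that range.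

On a further step of the class the estimate of the reaction energy in free energy is its electronic reaction energy plus 18.1 kcal/mol, give or take 1.5 kcal/mol (how far that range reaches from its median); the two margins come from how far the corrections scatter; the error of the level itself is in neither.

The coarser rule, worked on this step, gives -48.6 kcal/mol where the calculation has -47.3 kcal/mol: 1.3 kcal/mol apart, inside the coarser rule's margin of 2.0 kcal/mol.

The class's rule, worked likewise: -66.7 kcal/mol plus 18.1 kcal/mol gives -48.6 kcal/mol, 1.3 kcal/mol from the computed -47.3 kcal/mol, inside the class's margin of 1.5 kcal/mol; of the two rules neither lands nearer.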